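`CC(C)(C)[C:7]#[N+:4][CH2-:1].CO[C:9]#[CH:3]`

A tert-butyl group sits on C7 of `CC(C)(C)[C:7]#[N+:4][CH2-:1]`. C7 is triply bonded to N4, which bears the formal positive charge, and N4 is joined to C1, a methylene end with the formal negative charge. The two hydrogens on C1 are its sole substituents. In `CO[C:9]#[CH:3]` a methoxy group sits on C9, and the other alkyne carbon, C3, bears one hydrogen.

The drawn product is `CO[C:9]1=[CH:3][CH2:1][N:4]=[C:7]1C(C)(C)C`. It holds a five-membered ring with one ring nitrogen. Read around that ring, the atoms run C7, N4, C1, C3, C9 and back to C7. The ring double bonds lie between C9 and C3 and between N4 and C7, and the drawing of the product bears no formal charges.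

Two bonds form. C7-C9 joins the carbon with the tert-butyl group to the carbon with the methoxy group, and C1-C3 joins the methylene carbon to the alkyne carbon with the hydrogen. C9-C3 is drawn triple on the left and double on the right. The methoxy group stays on C9 and the tert-butyl group stays on C7, so these two groups end up on neighbouring ring carbons. C3 keeps its hydrogen, and C1 keeps both of its hydrogens.

The step drawn here, read from left to right, is a 1,3-dipolar cycloaddition of a nitrile ylide to an alkyne.

Two conventions apply from here on. Unless something else is named, barriers are counted from the complex of the two partners and given in electronic energy, in the gas phase, at B3LYP-D3(BJ)/def2-SVP. Charges are IAO charges and bond orders are Wiberg bond orders in the IAO basis.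

How far apart do C7 and C9 stand, and C1 and C3, on the climb? In the calculation, the point at 25% of the stretch of the path in which the bonds change has an electronic energy at B3LYP-D3(BJ)/def2-SVP in the gas phase of 9.3 kcal/mol above the complex of the two partners, with 2.37 Å for C7-C9 (bond order 0.18), 2.83 Å for C1-C3 (0.13).

Where does the transition state lie? The transition state comes at 28% of the stretch of the path in which the bonds change.

How far have the forming bonds come at the transition state? The two forming bonds have made 17% of their change in bond order at the transition state, on average: by that measure (under 40% early, over 60% late) it is early; where it lies on the way, in per cent of the stretch, is another measure.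

How high is the transition state? The calculation gives a barrier of 9.3 kcal/mol at B3LYP-D3(BJ)/def2-SVP in the gas phase, in electronic energy, above the complex of the two partners. Beside it stands a barrier of 10.2 kcal/mol at ωB97M-V/def2-TZVP//B3LYP-D3(BJ)/def2-SVP in the gas phase, in electronic energy, above the complex of the two partners.

The path runs in one stage. Now look again at C7-C9 and C1-C3, the two bonds of the new ring that were absent on the left.

The point at 100% of the stretch of the path in which the bonds change has an electronic energy at B3LYP-D3(BJ)/def2-SVP in the gas phase of 80.0 kcal/mol below the complex of the two partners, with 1.58 Å for C7-C9 (bond order 0.99), 1.65 Å for C1-C3 (0.97).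

The point at 100% of that stretch is not the path's end: its energy stands 16.8 kcal/mol above the minimum at the product end of the path. The step as drawn has a reaction energy of -96.8 kcal/mol at B3LYP-D3(BJ)/def2-SVP in the gas phase, in electronic energy, between the minima at the two ends of the path.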